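Notes on this step, starting with what sits where: `COc1cccc([C:4]2=[CH:7][CH2:5]C[CH2:9]2)c1>>COc1cccc([C:4]2=[CH:9]C[CH:5]=[CH:7]2)c1.[H][H]`. The reactant `COc1cccc([C:4]2=[CH:7][CH2:5]C[CH2:9]2)c1` is a cyclopentene with a methoxyphenyl group on C4, and that aryl group is the only substituent on the ring. The methoxy group stands meta to the benzene carbon that is bonded to C4. C4 is one end of the ring double bond and C7 is the other, with one hydrogen on C7. The reacting hydrogens are H5 on C5 and H9 on C9. C5 and C9 are both ring methylene carbons, and each is bonded to one carbon of the double bond: C5 to C7, C9 to C4. So the aryl group sits on the direct neighbour of C9, while C7, which bears only hydrogen, is the neighbour of C5. The two carbons are also linked the other way round the ring, through an unlabelled methylene carbon that is drawn the same on both sides of the arrow. C5 and C9 carry nothing beyond hydrogens and ring carbons.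

As drawn, from left to right, this step is a loss of dihydrogen from a five-membered ring (a 1,4-elimination across the ring).

Now the account, bond by bond. H5-H9 forms, and this is the one new bond. H5-C5 breaks. C9-H9 breaks. Those are the two bonds lost, and each of C5 and C9 keeps its other hydrogen. The carbon skeleton stays whole, but its double bond moves as drawn: C5-C7 rises to a double bond, C4-C9 rises to a double bond, and C7-C4 drops to a single bond. All of this happens in the same step, with no intermediate drawn between the two sides.

Two molecules come out. One is the diene `COc1cccc([C:4]2=[CH:9]C[CH:5]=[CH:7]2)c1`, a cyclopentadiene with the methoxyphenyl group still on C4. Its two double bonds are joined through C7-C4, and the unlabelled methylene carbon closes the ring between C5 and C9. The other is dihydrogen, `[H][H]`, made of H5 and H9.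

Energies are electronic, at B3LYP-D3(BJ)/def2-SVP in the gas phase, counted from the minimum at the reactant end of the path; how far a bond has come means the share made of its change in Wiberg bond order between the path's two ends. 61.1 kcal/mol up to the saddle point, +32.2 kcal/mol from end to end of the path. The saddle point in numbers: H5-H9 0.99 Å (bond order 0.49), H5-C5 1.59 Å (bond order 0.38) and C9-H9 1.56 Å (bond order 0.40). At the saddle point the three forming and breaking bonds have come 55% of their way on the mean; its class, 189 steps computed alike, has a median of 47%, with eight of ten from 45% to 55%: this step lies at the upper edge of that span, within a point of its end. Up to a reaction energy of +10.5 kcal/mol, their median, these steps make up the less uphill half, with saddle points at a median of 45%; the other half at 48%: in this class the bonds have come less far at the saddle points of the less uphill steps; this step is of the more uphill half. Three classes, computed alike and ordered by their median reaction energies, each with that median and, behind it, the median of how far the bonds have come at its saddle points: a 1,3-dipolar cycloaddition of a nitrile oxide to a nitrile, 69 steps: -52.6 kcal/mol, 21%; a gas-phase four-centre addition of a single alcohol molecule across the carbonyl group of a ketene, 30 steps: -10.6 kcal/mol, 49%; this step's class, 189 steps: +10.5 kcal/mol, 47%. Eight of ten or more of the steps of this step's class keep within 8 points of its median; allow for as much on a next step of the class; less far the less uphill that next step is.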